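`[cH:5]1[cH:3][n:8][n:9][cH:10][n:2]1.C[C:4](C)=[CH2:1]>>C[C:4]1(C)[C@H:3]2[CH:5]=[N:2][C@H:10]([N:9]=[N:8]2)[CH2:1]1`

`[cH:5]1[cH:3][n:8][n:9][cH:10][n:2]1.C[C:4](C(F)(F)F)=[CH2:1]>>C[C@@:4]1(C(F)(F)F)[C@@H:3]2[CH:5]=[N:2][C@@H:10]([N:9]=[N:8]2)[CH2:1]1`

Taken from left to right as drawn, each of the two reactions is a Diels-Alder reaction of an azine with an alkene or allene.

Both the methyl member and the trifluoromethyl member have on the left-hand side the same six-membered ring, with carbon at C3, C5 and C10 and nitrogen at N2, N8 and N9, beside an alkene with the double bond C4-C1, in which C1 is a methylene end and C4 carries a methyl group. The right-hand side of each is one bicyclic molecule. Two bonds form in both members, C3-C4 and C10-C1, and they make C3 and C10 the bridgeheads, linked by the three bridges C5-N2, N8-N9 and C4-C1. No pair of atoms bonded on the left-hand side is left unbonded on the right-hand side. The alkene bond C4-C1 drops to a single bond. In the ring, C3-N8, N9-C10, C5-C3 and C10-N2 each drop to a single bond, while N8-N9 rises to a double bond and C5-N2 rises to a double bond. The one group that is changed sits on C4: a second methyl group in the methyl member, a trifluoromethyl group in the trifluoromethyl member. On the left-hand side C4 is an alkene carbon; on the right-hand side it is a ring carbon bonded to C3 and C1. On both sides the group thus stands directly on an atom whose bonds change.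

Two reaction energies within 1.0 kcal/mol of each other are too close to call; otherwise the more negative one is named as the lower; gas phase and electronic energy are common to the four reaction energies; structures are not part of the comparison: reactants and products are those optimised at B3LYP-D3(BJ)/def2-SVP for both levels; for both members the reaction energy is taken between the separate, relaxed molecules of the two sides, right-hand side less left-hand side. At B3LYP-D3(BJ)/def2-SVP the reaction energy of the methyl member is -13.7 kcal/mol and that of the trifluoromethyl member -15.2 kcal/mol; the two differ by 1.5 kcal/mol, with the trifluoromethyl member the lower. At ωB97M-V/def2-TZVP, -17.8 kcal/mol is computed as the reaction energy of the methyl member, -18.6 kcal/mol as that of the trifluoromethyl member; with a difference of 0.8 kcal/mol no lower member is named. Subtracting the methyl member's reaction energy from the trifluoromethyl member's gives the energy of a formal exchange: the trifluoromethyl member's reaction forwards, the methyl member's backwards. As the level changes, the methyl member's reaction energy shifts by -4.1 kcal/mol, the trifluoromethyl member's by -3.4 kcal/mol; that takes the difference from -1.5 kcal/mol to -0.8 kcal/mol: a change of 0.7 kcal/mol. Within the class (319 counted pairs from 277 reactions), the median sizes are 3.7 kcal/mol for the shift of a reaction energy and 0.6 kcal/mol for the change of a difference; in eight pairs out of ten the change stays at 1.2 kcal/mol or less; 233 pairs can be ranked at B3LYP-D3(BJ)/def2-SVP, and at ωB97M-V/def2-TZVP the ranking is unchanged in 198, reversed in 1 and lost, as too close, in 34; the pairs counted for the class include this pair. For one more pair from the class, the difference at ωB97M-V/def2-TZVP can be put equal to the one at B3LYP-D3(BJ)/def2-SVP, a rule that is off by 1.2 kcal/mol or less eight times out of ten; in 198 of the 233 ranked pairs the lower member stays the same; single reaction energies are shifted at least twice as much, 3.7 kcal/mol against 0.6 kcal/mol in the median; agreement between the two settings is counted; the accuracy of either level is a separate matter. Carried over unchanged, this pair's difference would be off by 0.7 kcal/mol, within the 1.2 kcal/mol allowed; the ranking that can be given at B3LYP-D3(BJ)/def2-SVP, with the trifluoromethyl member lower, is too close to call at ωB97M-V/def2-TZVP.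

How often such an estimate holds was counted on some computed cases of the class; for further cases it may hold less often.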